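Begin with the molecules as drawn. The common partner is `C[N+:6](=[CH2:2])[CH2-:5]`: the methylene ends C2 and C5 flank the positively charged nitrogen N6, which also bears a methyl group. The dimethylcarbamoyl member brings the alkyne `CN(C)C(=O)C[C:8]#[CH:4]`, and the dimethoxymethyl member brings the alkyne `COC(C[C:8]#[CH:4])OC`. In each alkyne, C4 is the terminal carbon and carries hydrogen, while C8 carries a methylene group. That methylene holds the one difference: a dimethylcarbamoyl group in one alkyne, a dimethoxymethyl group in the other. Neither group sits on a reacting atom or next to one: a methylene lies between each group and C8.

Which bonds must change? The dimethylcarbamoyl member is drawn as `C[N+:6](=[CH2:2])[CH2-:5].CN(C)C(=O)C[C:8]#[CH:4]>>CN(C)C(=O)C[C:8]1=[CH:4][CH2:2][N:6](C)[CH2:5]1`. Two bonds form, C2-C4 and C5-C8, and a five-membered ring closes through N6. C2-N6 drops to a single bond, and C4-C8 is drawn triple in the alkyne and double in the ring. The dimethoxymethyl member is drawn alike, with its own group on the methylene.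

Does a group at that distance reach the barrier, and does it reach the two forming bonds?

Take the barrier to begin with. For the energies, unless the sentence names something else, read every energy as electronic energy at ωB97M-V/def2-TZVP on geometries from B3LYP-D3(BJ)/def2-SVP in the gas phase and every barrier as measured from the separated molecules. From the dimethoxymethyl member to the dimethylcarbamoyl member the barrier in electronic energy above the separated molecules at ωB97M-V/def2-TZVP//B3LYP-D3(BJ)/def2-SVP in the gas phase goes down by 1.2 kcal/mol, from -0.8 kcal/mol to -2.0 kcal/mol.

Now the transition states. Charges are IAO charges and bond orders are Wiberg bond orders in the IAO basis, at B3LYP-D3(BJ)/def2-SVP. The varied group stands on the methylene at C8. The bond to ask about at the outset is C5-C8, set beside C2-C4. How do the two compare within each member? C2-C4 and C5-C8 are about equally far along at the transition state of the dimethylcarbamoyl member. Likewise, C2-C4 and C5-C8 are about equally far along at the transition state of the dimethoxymethyl member.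

How do the two members compare across the reacting atoms? The two members are about the same in the mean share of their change in bond order that the two forming bonds have made, the charge on C5, the charge on C4, the charge on C8 and the synchronicity, all at the transition state.

Where on the path does the saddle point stand? In the calculation, the transition state is early in both members.

Which reacting atom is still open? C2, the methylene end that bonds to C4. The dimethylcarbamoyl member has C2 with a charge of -0.32 e at the transition state of the dimethylcarbamoyl member, and the dimethoxymethyl member has C2 with a charge of -0.30 e at the transition state of the dimethoxymethyl member.

Where does the step end? The reaction energy in electronic energy between the separate, relaxed molecules of the two sides at ωB97M-V/def2-TZVP//B3LYP-D3(BJ)/def2-SVP in the gas phase for the dimethoxymethyl member, -87.3 kcal/mol, and that for the dimethylcarbamoyl member, -88.3 kcal/mol, are about the same.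

The barrier can also be read at the geometry's own level: the barrier in electronic energy above the separated molecules at B3LYP-D3(BJ)/def2-SVP in the gas phase for the dimethoxymethyl member, -4.2 kcal/mol, and that for the dimethylcarbamoyl member, -4.9 kcal/mol, are about the same.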